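`F[C:6]F.FC(F)(F)[C:1]#[C:9]c1ccc(Br)cc1`

Two bonds have to be made here, C6-C1 and C6-C9, and the reaction that calls for them is drawn as `F[C:6]F.FC(F)(F)[C:1]#[C:9]c1ccc(Br)cc1>>FC(F)(F)[C:1]1=[C:9](c2ccc(Br)cc2)[C:6]1(F)F`. As drawn, from left to right, this step is an addition of a singlet carbene to an alkyne (a cyclopropene forms). The left side holds two molecules. The carbene is difluorocarbene, `F[C:6]F`, in which C6 carries two fluorine atoms and has no other bond and no formal charge. The alkyne is `FC(F)(F)[C:1]#[C:9]c1ccc(Br)cc1`, and its triple bond joins C1 and C9. C1 carries a trifluoromethyl group: one carbon with three fluorine atoms on it. C9 carries a benzene ring, and that ring has a bromine atom at the position opposite the alkyne. Neither C1 nor C9 bears a hydrogen atom, and the two alkyne carbons bear different groups. The right side holds one molecule, `FC(F)(F)[C:1]1=[C:9](c2ccc(Br)cc2)[C:6]1(F)F`. It is a cyclopropene, a ring of three carbon atoms with one double bond in the ring. No bond breaks as drawn, and no atom is lost: every atom of the two molecules on the left stands in the one molecule on the right. C6 is the ring carbon outside that double bond, with four bonds: two to fluorine, one to C1 and one to C9. The bond between C1 and C9 is a triple bond on the left and a double bond on the right, and it is the ring's third side. Electronic energies in the gas phase are used throughout; reaction energies are differences between the separate, relaxed molecules of the two sides; the geometries come from B3LYP-D3(BJ)/def2-SVP and stay the same at both levels. This step's reaction energy reads -54.8 kcal/mol at M06-2X/def2-TZVP and -51.9 kcal/mol at ωB97M-V/def2-TZVP: the reaction energy shifts by +2.9 kcal/mol. For this class (239 counted steps), the median shift is +2.7 kcal/mol and eight of ten fall between +1.9 kcal/mol and +3.4 kcal/mol; among those counted, this step lies inside that span. For a further step of this class, add 2.7 kcal/mol to its reaction energy at M06-2X/def2-TZVP to estimate the one at ωB97M-V/def2-TZVP, usually to within 0.8 kcal/mol, as far as that span reaches from the median; what the margin covers is the shift's spread among the counted steps, not the error of either level. This step by the rule: -54.8 kcal/mol plus 2.7 kcal/mol comes to -52.1 kcal/mol; at ωB97M-V/def2-TZVP the calculation gives -51.9 kcal/mol, a gap of 0.2 kcal/mol, inside the margin.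

How often such an estimate holds was counted on some computed cases of the class; for further cases it may hold less often.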